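`N#CC[N:8]=[N+:9]=[N-:4].C[C:6](Oc1ccccc1)=[CH2:7]`

We begin with the bonds at stake, and for that we need the labelled partners on the board: N8, N9 and N4 in `N#CC[N:8]=[N+:9]=[N-:4]`, C6 and C7 in `C[C:6](Oc1ccccc1)=[CH2:7]`. N8 and N4 each have to take up a new bond to carbon, C6-C7 drops to a single bond, N8-N9 drops to a single bond, and no bond breaks outright. Let us look at what sits where. C6 carries a methyl group and the phenoxy group, and C7 is the methylene end. N8 carries the cyanomethyl group, N4 is the terminal nitrogen, and N9 stands between them.

So there are two ways to join the ends, and both close a ring of five atoms. One way is `N#CC[N:8]=[N+:9]=[N-:4].C[C:6](Oc1ccccc1)=[CH2:7]>>C[C@@:6]1(Oc2ccccc2)[N:4]=[N:9][N:8](CC#N)[CH2:7]1`: N8-C7 forms and N4-C6 forms, and we call this the substituted carbon at terminal nitrogen path. The other way is `N#CC[N:8]=[N+:9]=[N-:4].C[C:6](Oc1ccccc1)=[CH2:7]>>C[C@@:6]1(Oc2ccccc2)[N:8](CC#N)[N:9]=[N:4][CH2:7]1`: N8-C6 forms and N4-C7 forms, and this is the substituted carbon at substituted nitrogen path.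

What do we want to know? How long are the new bonds at each transition state? Do the two bonds of a pair form evenly, or does one run out in front? How high does each barrier stand, and which path has the lower one?

We start with the substituted carbon at terminal nitrogen path, where the five reacting atoms form a ring at the saddle point. In the optimised structure, N8-C7 at the transition state of the substituted carbon at terminal nitrogen path, 2.13 Å, and N4-C6, 2.16 Å, are about the same. A word on our measure of bond change: the bond orders are of Wiberg's kind, in the IAO basis, at B3LYP-D3(BJ)/def2-SVP. With that measure in hand, on average the two forming bonds stand at 35% of their change in bond order at the transition state of the substituted carbon at terminal nitrogen path.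

Now we go to the other path and draw the same five atoms, with C6 and C7 exchanged. At this saddle point, N4-C7 at the transition state of the substituted carbon at substituted nitrogen path, 2.00 Å, is shorter than N8-C6, 2.34 Å. Measured the same way, on average the two forming bonds stand at 34% of their change in bond order at the transition state of the substituted carbon at substituted nitrogen path.

That brings us to the barriers, the question we left open on the board. Here the level is ωB97M-V/def2-TZVP//B3LYP-D3(BJ)/def2-SVP in the gas phase, energies are told in electronic energy and a barrier is measured from the separated molecules, save where something else is named. Setting the two paths side by side, from the substituted carbon at terminal nitrogen path to the substituted carbon at substituted nitrogen path the barrier in electronic energy above the separated molecules at ωB97M-V/def2-TZVP//B3LYP-D3(BJ)/def2-SVP in the gas phase goes down by 4.8 kcal/mol, from 22.7 kcal/mol to 17.9 kcal/mol. On the barriers, the substituted carbon at substituted nitrogen path is favoured over the substituted carbon at terminal nitrogen path, of the paths computed.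

Now we ask what sets the two transition states apart, one question at a time. How evenly does each pair form? In the calculation, the synchronicity at the transition state of the substituted carbon at terminal nitrogen path, 0.99, is larger than that at the transition state of the substituted carbon at substituted nitrogen path, 0.65. Which of the two new bonds stands where on the second path? At the transition state of the substituted carbon at substituted nitrogen path, N8-C6 is less advanced than N4-C7. And the pair as a whole? For that, the mean share of their change in bond order that the two forming bonds have made at the transition state of the substituted carbon at terminal nitrogen path, 35%, and that at the transition state of the substituted carbon at substituted nitrogen path, 34%, are about the same. Where does each transition state stand along its path? The transition state is early in both paths.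

The products are the rings `C[C@:6]1(Oc2ccccc2)[CH2:7][N:8](CC#N)[N:9]=[N:4]1` and `C[C@:6]1(Oc2ccccc2)[CH2:7][N:4]=[N:9][N:8]1CC#N`, each with N8 bearing the cyanomethyl group. In the one ring C6 is bonded to N4, and in the other C6 is bonded to N8. How do they compare in energy with the starting pair? The reaction energy in electronic energy between the separate, relaxed molecules of the two sides at ωB97M-V/def2-TZVP//B3LYP-D3(BJ)/def2-SVP in the gas phase on the substituted carbon at terminal nitrogen path, -32.7 kcal/mol, and that on the substituted carbon at substituted nitrogen path, -32.7 kcal/mol, are about the same.

Last on the board stand the barriers from the method behind the geometries: the barrier in electronic energy above the separated molecules at B3LYP-D3(BJ)/def2-SVP in the gas phase on the substituted carbon at terminal nitrogen path, 14.6 kcal/mol, is higher than that on the substituted carbon at substituted nitrogen path, 10.5 kcal/mol.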